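`C/C=[C:4](\[NH2:5])[NH:7][CH:3](O)[CH3:9]`

I start with the bonds. C9-H5 forms. N5-H5 breaks. C3-C9 breaks. That is the whole list of bonds made and cut as drawn.

Now the molecule, `C/C=[C:4](\[NH2:5])[NH:7][CH:3](O)[CH3:9]`. C3 carries a hydroxyl group, the methyl carbon C9, and N7. N7 links C3 to C4. C4 carries the amino nitrogen N5, and N5 holds H5. I follow the chain: H5, N5, C4, N7, C3, C9. Six atoms. At the saddle point these reacting atoms form a ring of six, and H5 passes from N5 to C9 while C9 leaves C3.

What comes out? Methane, `[CH4:9]`, and a charged partner, `[H]/[O+]=[CH:3]/[NH:7]/[C:4](=C/C)[NH-:5]`. As drawn, the oxygen bears a positive formal charge and N5 a negative one. I commit to that picture and move on.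

The geometries come from B3LYP-D3(BJ)/def2-SVP: the saddle point and the minima on both sides of it. Every other level is a single point on those structures.

My questions are these. How high is the climb at the geometry's own level? What does the same functional give when its dispersion term is left out? What does the other functional with the other basis set give? And what is the reaction energy at each of the three?

One convention before any energy: what follows is electronic energy at B3LYP-D3(BJ)/def2-SVP in the gas phase wherever nothing else is named, with each barrier counted from the minimum at the reactant end of the path.

Barriers now. For this saddle point, with the saddle point and the minima on both sides kept as optimised at B3LYP-D3(BJ)/def2-SVP, the barrier in electronic energy above the minimum at the reactant end of the path in the gas phase comes to 71.4 kcal/mol at B3LYP/def2-SVP, 77.5 kcal/mol at ωB97M-V/def2-TZVP and 70.6 kcal/mol at B3LYP-D3(BJ)/def2-SVP.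

Then the reaction energies, one after another. The calculation gives a reaction energy of 40.8 kcal/mol in electronic energy between the minima at the two ends of the path at B3LYP/def2-SVP//B3LYP-D3(BJ)/def2-SVP in the gas phase. Next it gives a reaction energy of 42.0 kcal/mol in electronic energy between the minima at the two ends of the path at B3LYP-D3(BJ)/def2-SVP in the gas phase. Then it gives a reaction energy of 46.6 kcal/mol in electronic energy between the minima at the two ends of the path at ωB97M-V/def2-TZVP//B3LYP-D3(BJ)/def2-SVP in the gas phase.

Now the shifts of the barrier. The calculation finds that at B3LYP-D3(BJ)/def2-SVP, in electronic energy, the D3(BJ) dispersion term moves the barrier, counted from the minimum at the reactant end of the path, by 0.8 kcal/mol, which counts as about the same. It also finds that going from B3LYP-D3(BJ)/def2-SVP to ωB97M-V/def2-TZVP//B3LYP-D3(BJ)/def2-SVP, in electronic energy in the gas phase, raises the barrier, counted from the minimum at the reactant end of the path, by 6.9 kcal/mol.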